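What can be said before any energy is known? Start with the drawn atoms. In `C=C[C:9]#[N+:7][O-:1]` a vinyl group sits on C9, C9 is joined to N7, and N7 carries the terminal O1. In `CO[C:6]1=[CH:4]CCC1=O` the ring has five atoms. C6 carries a methoxy group and stands next to the ketone carbon. C4, its partner in the ring double bond, carries a single hydrogen and is joined to a ring methylene.

Which atoms must meet? Each end of the first molecule has to find one end of the double bond, and two pairings exist. Path 1 forms C9-C6 and O1-C4: `C=C[C:9]#[N+:7][O-:1].CO[C:6]1=[CH:4]CCC1=O>>C=C[C:9]1=[N:7][O:1][C@@H:4]2CCC(=O)[C@:6]12OC`. Path 2 forms C9-C4 and O1-C6: `C=C[C:9]#[N+:7][O-:1].CO[C:6]1=[CH:4]CCC1=O>>C=C[C:9]1=[N:7][O:1][C@@:6]2(OC)C(=O)CC[C@@H:4]12`. On either path C6-C4 drops to a single bond, C9-N7 drops from a triple to a double bond, and a new ring of five atoms closes. The drawn products differ at C6: on path 1 it ends up bonded to C9 beside its methoxy group, and on path 2 it ends up bonded to O1 beside that same group.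

What should one look for on the structures alone? The forecaster reasoned that the ketone would pull electron density out of the double bond and make C4 the electrophilic end. It reasoned that the methoxy group would push density toward C4 as well. The forecaster argued that C9 would pair best with C4 on both counts (mistakenly on the first, since an electrophilic C4 suits O1, the nucleophilic end of a nitrile oxide), and that O1 would then go to C6. C6 would become a quaternary centre in either product. The forecaster judged that the slender O1 would reach that centre more readily than C9 with its vinyl group. The forecaster expected that path 2 would have the lower barrier, and it guessed a figure for the gap.

Barriers are counted from the separated molecules; unless something else is named they are given in electronic energy, in the gas phase, at ωB97M-V/def2-TZVP//B3LYP-D3(BJ)/def2-SVP. On the order of the two barriers, the blind forecast that path 2 would have the lower barrier holds: the barrier in electronic energy above the separated molecules at ωB97M-V/def2-TZVP//B3LYP-D3(BJ)/def2-SVP in the gas phase on path 2, 11.5 kcal/mol, is lower than that on path 1, 14.7 kcal/mol. The blind forecast of 4.0 kcal/mol for the gap by which path 2 would lie below the other, both barriers taken in electronic energy above the separated molecules at ωB97M-V/def2-TZVP//B3LYP-D3(BJ)/def2-SVP in the gas phase, came out 0.8 kcal/mol too large, which counts as a hit. The barrier in electronic energy above the separated molecules at ωB97M-V/def2-TZVP//B3LYP-D3(BJ)/def2-SVP in the gas phase of path 2 lies 3.2 kcal/mol below that of path 1, and path 2 is favoured over path 1, of the paths computed.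

That gives the heights and leaves open what the two saddle points look like. A word on terms comes before any talk of bonds in progress: by bond order is meant the Wiberg bond order in the IAO basis, at B3LYP-D3(BJ)/def2-SVP. Where do the reacting atoms stand? On each path they form a ring of five atoms at the transition state. Path 1 has 2.16 Å for C9-C6 and 2.17 Å for O1-C4 at the transition state of path 1. The same structure has a synchronicity of 0.99 at the transition state of path 1. Path 2 has 2.20 Å for C9-C4 and 2.58 Å for O1-C6 at the transition state of path 2, and its structure has a synchronicity of 0.58 at the transition state of path 2. Which of the two bonds of path 2 has come further? At the transition state of path 2, O1-C6 is less advanced than C9-C4. And where do the two saddle points stand between reactants and products? The transition state is early in both paths.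

Do the product sides differ as well? Path 1 comes to a reaction energy on path 1 of -43.1 kcal/mol in electronic energy between the separate, relaxed molecules of the two sides at ωB97M-V/def2-TZVP//B3LYP-D3(BJ)/def2-SVP in the gas phase. Path 2 comes to a reaction energy on path 2 of -47.7 kcal/mol in electronic energy between the separate, relaxed molecules of the two sides at ωB97M-V/def2-TZVP//B3LYP-D3(BJ)/def2-SVP in the gas phase.

A careful reader asks for a second set of barriers too. The barrier in electronic energy above the separated molecules at B3LYP-D3(BJ)/def2-SVP in the gas phase on path 1, 10.0 kcal/mol, is higher than that on path 2, 4.2 kcal/mol.

One thing remains to pin down: how much of the bond change each saddle point has made. On average the two forming bonds stand at 32% of their change in bond order at the transition state of path 1, and on average the two forming bonds stand at 20% of their change in bond order at the transition state of path 2. Does the barrier go along with the mean share of the change in bond order made by the two forming bonds?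

In this pair the lower barrier in electronic energy above the separated molecules at ωB97M-V/def2-TZVP//B3LYP-D3(BJ)/def2-SVP in the gas phase goes with the smaller mean share of their change in bond order that the two forming bonds have made at the transition state.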